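In `Br[c:2]1[cH:8][cH:1]o[cH:7]1.O=[N+]([O-])/[CH:6]=[CH:3]/C(F)(F)F>>O=[N+]([O-])[C@H:6]1[C@H:1]2O[C@H:7]([C:2](Br)=[CH:8]2)[C@@H:3]1C(F)(F)F` two bonds have to be made, C1-C6 and C7-C3, and none has to be broken outright. The step drawn here, read from left to right, is a Diels-Alder reaction. One molecule, `Br[c:2]1[cH:8][cH:1]o[cH:7]1`, is a furan: a five-membered ring of one oxygen and four carbons, in which the oxygen is joined to C1 and C7, and C8 and C2 link those two carbons. Its diene runs C1, C8, C2, C7, with double bonds drawn between C1 and C8 and between C2 and C7. C1, C8 and C7 each bear a hydrogen, and C2 bears the bromine. The other molecule, `O=[N+]([O-])/[CH:6]=[CH:3]/C(F)(F)F`, is an alkene with a double bond between C6 and C3. C6 bears the nitro group and a hydrogen, C3 bears the trifluoromethyl group and a hydrogen, and the two groups stand trans across the double bond. In the furan ring, C1-C8 drops to a single bond and C2-C7 drops to a single bond, while C8-C2 rises to a double bond. In the alkene, C6-C3 drops to a single bond. At the saddle point the reacting atoms form a ring of six atoms, and the approach is exo, with the nitro group as the reference group. In the bicyclic product, `O=[N+]([O-])[C@@H:6]1[C@@H:3](C(F)(F)F)[C@@H:7]2O[C@H:1]1[CH:8]=[C:2]2Br`, the oxygen is a bridge between C1 and C7. C1 now bears the oxygen, a hydrogen, C8 and C6; C7 bears the oxygen, a hydrogen, C2 and C3. C6 bears the nitro group, and C3 bears the trifluoromethyl group. The two barriers are taken from the separated molecules; one level serves throughout, B3LYP-D3(BJ)/def2-SVP, for geometries and harmonic frequencies too; free energies are for ideal gases at 1 atm each, 298.15 K; in this class two molecules meet at the saddle point. To the electronic barrier are added the changes in zero-point energy and thermal enthalpy and the entropy term, which is minus the temperature times the change in entropy. This step has an electronic barrier of 8.5 kcal/mol; in free energy it stands at 24.0 kcal/mol: a correction of +15.5 kcal/mol. Two molecules become one unit at the saddle point, so free motion turns into vibration: the entropy term alone comes to +14.9 kcal/mol. Four in five of 3,917 counted steps of the class show a correction from +14.2 kcal/mol to +15.8 kcal/mol, median +15.0 kcal/mol; this step's correction lies inside that range. On a further step of the class add 15.0 kcal/mol to the electronic barrier and keep a margin of 0.8 kcal/mol: that held in at least four of five counted steps. Tried on this step: 8.5 kcal/mol and 15.0 kcal/mol add up to 23.5 kcal/mol; the calculation gives 24.0 kcal/mol: 0.5 kcal/mol off, inside the margin.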